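`C[CH:1]=[N+:5]=[N-:7].CN(C)C(=O)C[C:6]#[CH:3]>>CN(C)C(=O)C[C:6]1=[CH:3][N:7]=[N:5][C@H:1]1C`

`C[CH:1]=[N+:5]=[N-:7].Fc1cc(F)cc(C[C:6]#[CH:3])c1>>C[C@@H:1]1[N:5]=[N:7][CH:3]=[C:6]1Cc1cc(F)cc(F)c1`

Read from left to right, both reactions drawn here are of one class: each is a 1,3-dipolar cycloaddition of a diazo compound to an alkyne.

Same in both the dimethylcarbamoyl member and the 3,5-difluorophenyl member: the diazo partner is diazoethane, and the other partner is a terminal alkyne. In diazoethane, C1 carries a methyl group and one hydrogen and is double-bonded to N5. N5 has the formal positive charge, and N7, the end atom of the chain, has the formal negative charge. In the alkyne, C3 is the end carbon with its hydrogen, and C6 is the inner carbon, which carries a methylene group. Two bonds form, C1-C6 and N7-C3, so C1, N5, N7, C3 and C6 close into a ring. Nothing breaks as drawn. C1-N5 drops to a single bond, and C6-C3 goes from a triple to a double bond.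

The changed group hangs on that methylene carbon, one atom away from C6, so it sits next to a reacting atom and on none itself. In the dimethylcarbamoyl member, the methylene carbon holds the carbonyl carbon of a dimethylamide group. In the 3,5-difluorophenyl member, it holds a phenyl ring with two fluorines, each meta to that attachment. Each product is a neutral five-membered ring with a double bond between N5 and N7. C1 is its saturated carbon, and C6 keeps the methylene and the changed group.

Either member's barrier starts from the separated molecules; the numbers compared are electronic energies in the gas phase; the energies at both levels rest on the geometries optimised at B3LYP-D3(BJ)/def2-SVP; which barrier is the lower is said only for gaps over 1.0 kcal/mol.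

At B3LYP/def2-SVP one finds a barrier of 15.7 kcal/mol for the dimethylcarbamoyl member and of 18.7 kcal/mol for the 3,5-difluorophenyl member: the dimethylcarbamoyl member has the lower barrier, by 3.0 kcal/mol.

The dimethylcarbamoyl member comes to a barrier of 8.0 kcal/mol at B3LYP-D3(BJ)/def2-SVP, the 3,5-difluorophenyl member to one of 10.6 kcal/mol; between the two lies a gap of 2.6 kcal/mol, the dimethylcarbamoyl member being the lower.

From B3LYP/def2-SVP to B3LYP-D3(BJ)/def2-SVP the dimethylcarbamoyl member's barrier moves by -7.7 kcal/mol and the 3,5-difluorophenyl member's by -8.1 kcal/mol; the gap, the 3,5-difluorophenyl member's barrier less the dimethylcarbamoyl member's, goes from +3.0 kcal/mol to +2.6 kcal/mol: a move of 0.4 kcal/mol.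

For the 407 pairs counted in this class, which 380 reactions make up, the sizes of the moves have these medians: 7.0 kcal/mol for a barrier, 0.7 kcal/mol for a gap; for eight of ten gaps the move is 1.7 kcal/mol or less; where the gap is called at B3LYP/def2-SVP, in 283 pairs, the order holds at B3LYP-D3(BJ)/def2-SVP in 221, turns in 13 and is too close to call in 49; this pair is one of those counted.

If a further pair of this class is in question, the gap at B3LYP-D3(BJ)/def2-SVP is estimated as the gap at B3LYP/def2-SVP, plus or minus 1.7 kcal/mol in eight cases of ten; the barriers themselves move at least twice as far: 7.0 kcal/mol in the median against 0.7 kcal/mol; the 1.7 kcal/mol comes from the spread of the gaps' moves and says nothing of the error of either level.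

This pair's gap moves by 0.4 kcal/mol, within the allowance of 1.7 kcal/mol; the dimethylcarbamoyl member has the lower barrier at B3LYP/def2-SVP and at B3LYP-D3(BJ)/def2-SVP alike: the order holds.

How often such an estimate holds was counted on some computed cases of the class; for further cases it may hold less often.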